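The first thought on seeing the structures goes to the drawn change, `[CH2:1]=[CH:5][CH:4]=[O:3].CCO[CH:2]=[C:9](C)C>>CCO[C@H:2]1[O:3][CH:4]=[CH:5][CH2:1][C:9]1(C)C`. The step drawn here, read from left to right, is a hetero-Diels-Alder reaction of a heterodiene with an alkene. Partner A is `[CH2:1]=[CH:5][CH:4]=[O:3]`, which bears C1, O3, C4 and C5, and partner B is `CCO[CH:2]=[C:9](C)C`, which bears C2 and C9. In the first molecule, C5 links the methylene end C1 to C4, and C4 carries the carbonyl oxygen O3. In the second, C2 bears the ethoxy group and C9 bears two methyl groups. Two new bonds close the product ring of six atoms: C1-C9 forms and O3-C2 forms.

The forecaster reasoned that the ethoxy group on C2 would push electron density onto C9. It reasoned that the carbonyl would withdraw density from C1. The forecaster expected electron flow from C9 into C1. It argued that the pairing of C9 with C1 and of O3 with C2 would match this polarity. The carbonyl oxygen should close onto C2, where positive charge would be best tolerated. The forecaster pictured a transition state with the C1-C9 bond well along and the O3-C2 bond still long. It thought that C2 would share its positive charge with the ethoxy oxygen. The forecaster reasoned that the two methyl groups on C9 would make the forming bond to C1 a little longer and the barrier a little higher, since a quaternary center would be built there. The forecaster judged the transition state early overall because one bond would be barely begun. The forecaster assumed that the complex of the two partners would already be bound, and it judged the barrier from that complex on the same reasoning. The forecaster guessed a length for each forming bond, with O3-C2 the longer of the two.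

The calculation locates a transition state with a single imaginary frequency of 475i cm-1. The path has a single stage. The carbon-carbon bond of the product ends with C1-C9 measuring 1.54 Å at the product end of the path, and the optimised transition state has C1-C9 measuring 1.98 Å at the transition state. The forecast of 2.12 Å for C1-C9 is 0.14 Å longer than the calculated value and counts as a hit. The ring bond at oxygen ends with O3-C2 measuring 1.43 Å at the product end of the path, and the same saddle structure has O3-C2 measuring 2.39 Å at the transition state. The forecast of 2.70 Å for O3-C2 is 0.31 Å longer than the calculated value.

For what comes next, by bond order is meant the Wiberg bond order in the IAO basis, by charge the IAO charge, at B3LYP-D3(BJ)/def2-SVP. The optimised structure holds C1-C9 with a bond order of 0.51 at the transition state and O3-C2 with a bond order of 0.18. C1-C9 has made 52% of its change in bond order, and O3-C2 has made 19% of its change in bond order. On average the two forming bonds stand at 36% of their change in bond order. As for the look of the transition state, the blind forecast that the transition state would be early holds: the transition state is early. At the transition state, C1-C9 is further along than O3-C2, and along the path C1-C9 changes before O3-C2. C1-C9 makes up 90% of the stretching of the two forming bonds in the imaginary mode, and O3-C2 makes up 10% of the stretching of the two forming bonds in the imaginary mode.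

The old framework changes as well. In the drawn product, C5-C4 rises to a double bond, while C1-C5, C4-O3 and C9-C2 each drop to a single bond. Within partner A, the transition state has C1-C5 with a bond order of 1.35 at the transition state, C5-C4 with a bond order of 1.37 and C4-O3 with a bond order of 1.53. Partner B has C9-C2 with a bond order of 1.32.

Charge moves between the molecules too. Partner A has taken up 0.34 e of charge at the transition state, and partner B has given up 0.34 e of charge at the transition state. At the oxygen the path runs from -0.40 e on O3 at the reactant end of the path to -0.51 e on O3 at the transition state. At the carbon bearing the ethoxy group it runs from 0.03 e on C2 at the reactant end of the path to 0.17 e on C2 at the transition state.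

The remaining questions concern energy, and energies are given in electronic energy at ωB97M-V/def2-TZVP//B3LYP-D3(BJ)/def2-SVP in the gas phase and a barrier is counted from the complex of the two partners, unless something else is named. Bringing partner A to its geometry at the transition state costs an electronic distortion energy of partner A of 19.4 kcal/mol at B3LYP-D3(BJ)/def2-SVP in the gas phase. The same operation on partner B costs an electronic distortion energy of partner B of 14.3 kcal/mol at B3LYP-D3(BJ)/def2-SVP in the gas phase. Against these stands an electronic interaction energy of -23.1 kcal/mol between the two distorted partners at the transition state at B3LYP-D3(BJ)/def2-SVP in the gas phase. The step as a whole comes out with a -32.7 kcal/mol reaction energy at ωB97M-V/def2-TZVP//B3LYP-D3(BJ)/def2-SVP in the gas phase, in electronic energy, between the minima at the two ends of the path. One measure of the climb to the transition state is a barrier of 10.5 kcal/mol at B3LYP-D3(BJ)/def2-SVP in the gas phase, in electronic energy, above the separated molecules. The other measure of that climb is a barrier of 20.4 kcal/mol at ωB97M-V/def2-TZVP//B3LYP-D3(BJ)/def2-SVP in the gas phase, in electronic energy, above the complex of the two partners. The blind forecast of 18.0 kcal/mol for the barrier in electronic energy above the complex of the two partners at ωB97M-V/def2-TZVP//B3LYP-D3(BJ)/def2-SVP in the gas phase lies 2.4 kcal/mol under the calculated value.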